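Look at `C[NH:2][N+:6]([O-:1])([C:8](N)=O)[CH3:5]` before anything moves. N6 is the quaternary nitrogen, drawn with a positive formal charge, and it carries four partners: the oxide oxygen O1, the methylamino nitrogen N2, the methyl carbon C5 and the carbonyl carbon C8. C8 itself bears an oxygen and an amino group. The products are `C[NH:2][N:6]=[O:1]` and `N[C:8](=O)[CH3:5]`. Which bonds have to change? N6-C5 breaks, N6-C8 breaks, and C5-C8 forms, so the methyl group ends up on the carbonyl carbon. N6, C5 and C8 make up a three-membered ring at the saddle point, while O1 and N2 stay outside it.

What would you say from the drawing alone? A forecaster who saw only the structures reasoned that the lone pairs of the oxide should push the acyl fragment off readily. It therefore expected N6-C8 to be strongly stretched at the saddle point. The methyl carbon, the forecaster thought, would have to pivot from nitrogen toward C8 and should begin to bond only late, so C5-C8 was expected to be still long. The forecaster concluded that the cleavage of N6-C8 would have gone further than the making of C5-C8. For the height of the climb, the forecaster argued that the small ring and the costly cleavage would be demanding, but that the driving force should keep the climb within reach.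

Now to the geometry. The optimised saddle point has 2.12 Å for C5-C8 and 2.25 Å for N6-C5 and 1.48 Å for N6-C8 at the transition state. On the new carbon-carbon contact, the forecast of 2.15 Å for C5-C8 came out 0.03 Å too long, which counts as a hit. For the bond to the carbonyl carbon you need its starting value, which is N6-C8 measuring 1.58 Å at the reactant end of the path. The blind forecast of 2.05 Å for N6-C8 at the transition state came out 0.57 Å too long.

How far has each bond come? A word on terms: by bond order is meant the Wiberg bond order in the IAO basis, by charge the IAO charge, at B3LYP-D3(BJ)/def2-SVP. In these terms N6-C5 has made 70% of its change in bond order at the transition state, and C5-C8 has made 31% of its change in bond order. The third bond goes its own way: N6-C8 has made -12% of its change in bond order. Concerning which of the two runs in front, the blind forecast that N6-C8 would be further along than C5-C8 at the transition state does not hold: at the transition state, N6-C8 is less advanced than C5-C8. Following the whole path, along the path C5-C8 lags behind N6-C5, and along the path N6-C8 lags behind C5-C8.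

How high is the climb? One convention to begin with: energies are given in electronic energy at ωB97M-V/def2-TZVP//B3LYP-D3(BJ)/def2-SVP in the gas phase, unless something else is named, and a barrier is counted from the minimum at the reactant end of the path. The calculation finds a barrier in electronic energy above the minimum at the reactant end of the path at ωB97M-V/def2-TZVP//B3LYP-D3(BJ)/def2-SVP in the gas phase that comes to 46.2 kcal/mol. Set against that figure, the blind forecast of 40.0 kcal/mol for the barrier in electronic energy above the minimum at the reactant end of the path at ωB97M-V/def2-TZVP//B3LYP-D3(BJ)/def2-SVP in the gas phase came out 6.2 kcal/mol too low. And where does the step end? With a reaction energy in electronic energy between the minima at the two ends of the path at ωB97M-V/def2-TZVP//B3LYP-D3(BJ)/def2-SVP in the gas phase that comes to -27.9 kcal/mol.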